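I start where the forecaster stood. It could see the structures, the bonds that change, the level and the medium. It could see no number of the calculation: no energy, no length, no bond order. So I look at the same drawing.

The step as drawn: `CC(C)(c1ccco1)[C:9]#[CH:4].C[BH:2]C>>CC(C)(c1ccco1)[C:9](=[CH2:4])[B:2](C)C`.

The step drawn here, read from left to right, is a hydroboration of an alkyne by a free monomeric borane, boron and hydrogen adding to one side over four centres.

Partner A is `[CH:4]#[C:9]C(C)(C)c1ccco1`, which bears C4 and C9, and partner B is `C[BH:2]C`, which bears B2 and H2.

I read the drawing atom by atom. C9 is the internal alkyne carbon. It carries a quaternary carbon, and that carbon bears two methyl groups and a furan ring. C4 is the terminal alkyne carbon. B2 carries two methyl groups and H2. Two bonds form, C9-B2 and C4-H2. One breaks, B2-H2. Those are the atoms I follow.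

Now the forecaster's reasoning. The forecaster reasoned that the methyl groups on boron would push against the group on C9. The forecaster concluded that this would raise the barrier. It thought the quaternary carbon would insulate the furan ring, so no help should come from there.

Now the timing. The forecaster reasoned that the empty boron orbital would engage the alkyne pi system first. Hydride transfer should lag behind that. The forecaster expected an early transition state. The boron-hydrogen bond should be stretched, and the new carbon-hydrogen bond should still be long. The forecaster concluded with a figure for the barrier and a figure for each of those two lengths.

Now the calculation. The saddle point comes with a single imaginary frequency of 250i cm-1. Along the path the bonds change in one stage.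

I begin with the bond that breaks. Partner B starts out with B2-H2 at 1.22 Å at the reactant end of the path. The computed saddle point has B2-H2 at 1.24 Å at the transition state. The forecast of 1.35 Å for B2-H2 is 0.11 Å longer than the calculated value.

Now the hydrogen's new partner, C4. The path ends with C4-H2 at 1.09 Å at the product end of the path. The optimised structure has C4-H2 at 1.98 Å at the transition state. The forecast of 1.60 Å for C4-H2 is 0.38 Å shorter than the calculated value.

One bond remains, the one from C9 to boron. The saddle point shows C9-B2 at 1.93 Å, and the path ends with C9-B2 at 1.57 Å at the product end of the path.

How far have the bonds come? The charges are IAO charges and the bond orders are of Wiberg's kind, in the IAO basis, at B3LYP-D3(BJ)/def2-SVP. The saddle point carries a C9-B2 bond order of 0.42 at the transition state, a C4-H2 bond order of 0.07 and a B2-H2 bond order of 0.83. I set each against the two ends of the path. C9-B2 has made 40% of its change in bond order, and C4-H2 has made 7% of its change in bond order. B2-H2 has made 14% of its change in bond order. The three forming and breaking bonds have made 21% of their change in bond order on average. On the character of this saddle point: the blind forecast that the transition state would be early holds: this is an early transition state.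

Now I need energies. The level is M06-2X/def2-TZVP//B3LYP-D3(BJ)/def2-SVP in the gas phase and the energies are given in free energy (low modes after Grimme, 1 atm), unless something else is named; a barrier is counted from the complex of the two partners.

The partners come up for inspection. The electronic distortion energy of partner A at B3LYP-D3(BJ)/def2-SVP in the gas phase, 6.6 kcal/mol, is smaller than that of partner B, 16.3 kcal/mol. The other term at the saddle point is an electronic interaction energy of -21.6 kcal/mol between the two distorted partners at the transition state at B3LYP-D3(BJ)/def2-SVP in the gas phase. For the frontier orbitals, the gap from the HOMO of partner B to the LUMO of partner A at B3LYP-D3(BJ)/def2-SVP, 8.5 eV, is larger than the gap from the HOMO of partner A to the LUMO of partner B at B3LYP-D3(BJ)/def2-SVP, 5.5 eV.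

The whole step comes with a reaction energy in free energy (low modes after Grimme, 1 atm) between the minima at the two ends of the path at M06-2X/def2-TZVP//B3LYP-D3(BJ)/def2-SVP in the gas phase that comes to -36.6 kcal/mol.

One question remains: how high is the pass? The climb comes out as a 10.8 kcal/mol barrier in free energy (low modes after Grimme, 1 atm) above the complex of the two partners at M06-2X/def2-TZVP//B3LYP-D3(BJ)/def2-SVP in the gas phase. The blind forecast of 14.0 kcal/mol for the barrier in free energy (low modes after Grimme, 1 atm) above the complex of the two partners at M06-2X/def2-TZVP//B3LYP-D3(BJ)/def2-SVP in the gas phase lies 3.2 kcal/mol over the calculated value.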